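The methoxy member is `CO[C:1]1=[CH:7][CH:5]=[CH:4][C@@H:3]1[SiH3:2]>>CO[C@@:1]1([SiH3:2])[CH:7]=[CH:5][CH:4]=[CH:3]1`, and the 2-pyridyl member is `c1ccc([C:1]2=[CH:7][CH:5]=[CH:4][C@H:3]2[SiH3:2])nc1>>c1ccc([C@@:1]2([SiH3:2])[CH:3]=[CH:4][CH:5]=[CH:7]2)nc1`. The two reactions drawn here belong to one class: read from left to right, each is a [1,5]-sigmatropic shift of a silyl group around a cyclopentadiene ring.

A single group differs between the two structures: the substituent on C1 is a methoxy group in the methoxy member and a 2-pyridyl group in the 2-pyridyl member, a pyridine ring attached through the carbon next to its nitrogen. Each reactant is a cyclopentadiene, a five-membered carbon ring with two ring double bonds and one saturated ring carbon. In both members that saturated carbon is C3, which carries the silyl group and one hydrogen and is bonded directly to C1. The ring runs C1, C7, C5, C4, C3, with double bonds at C1-C7 and C5-C4. The bond Si2-C1 forms and the bond Si2-C3 breaks. C3-C4 rises to a double bond and C7-C5 rises to a double bond, while C1-C7 drops to a single bond and C5-C4 drops to a single bond. The varied group sits on an atom that gains a bond, next to the atom that loses one, and it stays on C1 on both sides of the arrow. Each product is again a cyclopentadiene, in which C1 is the saturated ring carbon, carrying the silyl group and the varied group, and C3 carries one hydrogen.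

The barriers are told at B3LYP-D3(BJ)/def2-SVP, in the gas phase, all of them; which barrier is the lower is said only for gaps over 1.0 kcal/mol; both members' barriers are counted from the reactant at its lowest located minimum; one set of geometries, from B3LYP-D3(BJ)/def2-SVP, serves both kinds of energy, and the harmonic frequencies come from there too; a free energy here means 298.15 K and an ideal gas at 1 atm for every molecule. In electronic energy one finds a barrier of 20.9 kcal/mol for the methoxy member and of 18.1 kcal/mol for the 2-pyridyl member; the gap is 2.8 kcal/mol, and the lower barrier is the 2-pyridyl member's. In free energy the calculation gives 21.2 kcal/mol for the methoxy member and 18.6 kcal/mol for the 2-pyridyl member; the 2-pyridyl member's is the lower by 2.6 kcal/mol. From electronic energy to free energy the methoxy member's barrier moves by +0.3 kcal/mol and the 2-pyridyl member's by +0.5 kcal/mol; the 2-pyridyl member's barrier less the methoxy member's makes a gap of -2.8 kcal/mol before the change and of -2.6 kcal/mol after, a move of 0.2 kcal/mol. With 132 pairs of 107 reactions of this class counted, barriers move by 0.5 kcal/mol in the median, gaps by 0.3 kcal/mol, each taken without its sign; in eight of ten pairs the gap moves by 0.6 kcal/mol at most; counted over the 98 pairs whose gap is called in electronic energy: the same order in free energy in 93, the other order in none, too close to call in 5; this pair is one of those counted. When a further pair of the class is taken up, take the gap in electronic energy as the estimate of the gap in free energy, usually to within 0.6 kcal/mol; against a gap's 0.3 kcal/mol, a barrier's own median move is 0.5 kcal/mol: more, but not twice as much; these numbers are on the change of the kind of energy alone, not on how true the harmonic treatment is. This pair's gap moves by 0.2 kcal/mol, within the 0.6 kcal/mol that eight of ten keep; the pair's order holds: the 2-pyridyl member has the lower barrier in electronic energy and in free energy.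

How often such an estimate holds was counted on some computed cases of the class; for further cases it may hold less often.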